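How high is the barrier for `O=C1CC[N+:1](=[CH2:9])[N-:3]1.CCO[C:4](C)=[CH2:8]>>CCO[C@:4]1(C)[N:3]2C(=O)CC[N:1]2[CH2:9][CH2:8]1`, and how far does that number depend on the level of theory?

Let us begin with the bonds. Two bonds form, C9-C8 and N3-C4. C9-N1 drops to a single bond, and C8-C4 drops to a single bond. Now read the partners. In `[CH2:9]=[N+:1]1CCC(=O)[N-:3]1`, N1 carries the formal positive charge and N3 the formal negative charge, and C9 is the methylene carbon on N1. In `[CH2:8]=[C:4](C)OCC`, C8 is the methylene end of the double bond, and C4 bears the ethoxy group and the methyl group. The product `CCO[C@@:4]1(C)[CH2:8][CH2:9][N:1]2CCC(=O)[N:3]21` keeps the bond between N1 and N3, and a new ring runs through N1, N3, C4, C8 and C9.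

As drawn, from left to right, this step is a 1,3-dipolar cycloaddition of an azomethine imine to an alkene.

The transition state of this step has the exo shape, with the methyl group as the reference group. Its geometry and the minima on both sides were optimised at B3LYP-D3(BJ)/def2-SVP in the gas phase, and every other level here is a single point on those geometries. So there are two open questions. How high is the saddle point at each level? And how far do the other levels lie from the level of the geometry?

Unless something else is named, an energy here is an electronic energy at B3LYP-D3(BJ)/def2-SVP in the gas phase and a barrier is counted from the separated molecules. The step starts with a 2.8 kcal/mol barrier at B3LYP-D3(BJ)/def2-SVP in the gas phase, in electronic energy, above the separated molecules. Keep the structures, change the level, and the same saddle point carries a 13.1 kcal/mol barrier at B3LYP/6-31G(d)//B3LYP-D3(BJ)/def2-SVP in the gas phase, in electronic energy, above the separated molecules. The second single point on those structures brings a 9.8 kcal/mol barrier at ωB97M-V/def2-TZVP//B3LYP-D3(BJ)/def2-SVP in the gas phase, in electronic energy, above the separated molecules.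

What about the two ends of the step? Here the calculation sets the product against the two reactants, and the step has a reaction energy of -41.6 kcal/mol at B3LYP-D3(BJ)/def2-SVP in the gas phase, in electronic energy, between the separate, relaxed molecules of the two sides. The first single point on the same minima brings a reaction energy of -31.8 kcal/mol at B3LYP/6-31G(d)//B3LYP-D3(BJ)/def2-SVP in the gas phase, in electronic energy, between the separate, relaxed molecules of the two sides. The second brings a reaction energy of -43.5 kcal/mol at ωB97M-V/def2-TZVP//B3LYP-D3(BJ)/def2-SVP in the gas phase, in electronic energy, between the separate, relaxed molecules of the two sides.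

Back to the saddle point, and to the distance between the barriers. With B3LYP-D3(BJ)/def2-SVP as the reference, B3LYP/6-31G(d)//B3LYP-D3(BJ)/def2-SVP gives a barrier, counted from the separated molecules, that is 10.3 kcal/mol higher, in electronic energy in the gas phase. Turning to the second single point, with B3LYP-D3(BJ)/def2-SVP as the reference, ωB97M-V/def2-TZVP//B3LYP-D3(BJ)/def2-SVP gives a barrier, counted from the separated molecules, that is 7.0 kcal/mol higher, in electronic energy in the gas phase.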